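The ethyl group of `CC[CH:8]=[C:5]=O` sits on C8, and the tert-butyl group of `CC(C)(C)[CH:3]=[C:9]=O` sits on C3. The reaction as drawn is `CC[CH:8]=[C:5]=O.CC(C)(C)[CH:3]=[C:9]=O>>CC[C@H:8]1[C:5](=O)[C@H:3](C(C)(C)C)[C:9]1=O`.

The step drawn here, read from left to right, is a [2+2] cycloaddition of two ketenes to a cyclobutane-1,3-dione.

What does each ketene carry at its two reacting atoms? C8 bears the ethyl group and one hydrogen, and a double bond joins it to C5. C5 bears no hydrogen and no carbon group; its second double bond goes to oxygen. The other molecule is built in the same way. C3 bears the tert-butyl group and one hydrogen, and a double bond joins it to C9, whose second double bond goes to oxygen.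

Which atoms of the two molecules become joined? Two bonds form, and each of them links one ketene to the other. C8-C9 forms between the ethyl-bearing carbon and the carbonyl carbon of the other ketene. C5-C3 forms between the carbonyl carbon of the ethyl ketene and the carbon that bears the tert-butyl group.

What happens to the carbon-carbon double bonds of the starting molecules? C8-C5 drops to a single bond, and C3-C9 drops to a single bond. Both remain in the product as ring bonds.

What is new in `CC[C@H:8]1[C:5](=O)[C@H:3](C(C)(C)C)[C:9]1=O`? It holds a four-membered ring of carbon atoms, running C8, C5, C3, C9. C8 and C3 are now stereocentres, each bearing its hydrogen and its alkyl group, and C5 and C9 are ring ketone carbons.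

Both barriers count from the separated molecules, at B3LYP-D3(BJ)/def2-SVP in the gas phase, with geometries and harmonic frequencies of that level; in this class two molecules meet at the saddle point. Zero-point energy is what a molecule's vibrations keep at absolute zero; a barrier takes in its change from starting point to saddle point. In electronic energy 14.0 kcal/mol, with zero-point energy 15.5 kcal/mol: this reaction's correction comes to +1.5 kcal/mol. 99 reactions counted for the class: a median correction of +1.2 kcal/mol, four in five between +0.7 kcal/mol and +1.7 kcal/mol. What to try on a further reaction of the class: add 1.2 kcal/mol, allow a margin of 0.5 kcal/mol; at least four cases in five stayed inside that. This reaction's own sum, 15.2 kcal/mol, misses the computed 15.5 kcal/mol by 0.3 kcal/mol: inside the margin.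

How often such an estimate holds was counted on some computed cases of the class; for further cases it may hold less often.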